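`O=CC/[C:1]([CH2:3]C=O)=[O+:7]/[O-:2]>>O=CC/[C:1](=[CH:3]/C=O)[O:7][OH:2]`

`c1cc(C/[C:1](=[O+:7]/[O-:2])[CH2:3]c2ccncc2)ccn1>>c1cc(C/[C:1]([O:7][OH:2])=[CH:3]/c2ccncc2)ccn1`

Each of the two reactions drawn here, read from left to right, is a 1,4-shift of a hydrogen from the syn alkyl group of a carbonyl oxide to its end oxygen.

The formyl member and the 4-pyridyl member share one reacting core: a carbonyl oxide whose carbon C1 is doubly bonded to O7, with O7 carrying the formal positive charge and singly bonded to the end oxygen O2, which carries the formal negative charge. C1 also bears two methylene arms with identical end groups, and C3 is the methylene carbon of the arm that reacts, holding the migrating hydrogen H3. In both reactions the H3-O2 bond forms and the H3-C3 bond breaks. C3-C1 rises to a double bond, and C1-O7 drops to a single bond. The formal charges on O7 and O2 are absent from the drawn product. The one group that is changed sits directly on C3, an atom that loses a bond: a formyl group, attached through its carbonyl carbon, in the formyl member, and a six-membered ring with one nitrogen atom, attached through the ring carbon opposite that nitrogen, in the 4-pyridyl member. The same group also stands on the second methylene arm of C1, which takes no part in the bond changes. Each product is a neutral alkenyl hydroperoxide: O7 links C1 to O2, O2 carries the former H3, and the double bond C3-C1 carries the changed group on C3 and the second arm on C1.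

For either member a barrier is the height above the reactant at its lowest located minimum; both levels are asked on one set of geometries, optimised at B3LYP-D3(BJ)/def2-SVP; the kind of energy and the medium stay the same throughout: electronic energy, in the gas phase; gaps of 1.0 kcal/mol or less are left uncalled.

At B3LYP-D3(BJ)/def2-SVP one finds a barrier of 14.6 kcal/mol for the formyl member and of 18.7 kcal/mol for the 4-pyridyl member; the formyl member's is the lower by 4.1 kcal/mol.

At ωB97M-V/def2-TZVP, the formyl member has a barrier of 16.1 kcal/mol and the 4-pyridyl member one of 19.2 kcal/mol; the formyl member's is the lower by 3.1 kcal/mol.

With the change of level the formyl member's barrier moves by +1.5 kcal/mol and the 4-pyridyl member's by +0.5 kcal/mol; with its sign, as the 4-pyridyl member's barrier less the formyl member's, the gap reads +4.1 kcal/mol and then +3.1 kcal/mol: a move of 1.0 kcal/mol.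

Across 82 counted pairs of 38 reactions in this class, 0.4 kcal/mol is the median size of a barrier's move and 0.7 kcal/mol that of a gap's; eight of ten gaps move by 1.2 kcal/mol or less; of the 54 pairs whose gap is called at B3LYP-D3(BJ)/def2-SVP, the order is kept at ωB97M-V/def2-TZVP by 50, turned round by none and too close to call for 4; this pair is among those counted.

Where a further pair of the class comes in, take the gap at B3LYP-D3(BJ)/def2-SVP as the estimate of the gap at ωB97M-V/def2-TZVP, usually to within 1.2 kcal/mol; against a gap's 0.7 kcal/mol, a barrier's own median move is 0.4 kcal/mol: no more; how true either level is lies outside these numbers.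

For this pair the gap's move is 1.0 kcal/mol: within the 1.2 kcal/mol of eight in ten; and the order stands: the lower barrier is the formyl member's at B3LYP-D3(BJ)/def2-SVP and at ωB97M-V/def2-TZVP.

How often such an estimate holds was counted on some computed cases of the class; for further cases it may hold less often.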